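`CC(C)[C:1](=[CH2:5])/[CH:9]=[CH:7]\[CH3:3]`

A: Start with the bonds. H3-C3 breaks and H3-C5 forms: a hydrogen leaves the methyl carbon C3 and arrives at the methylene carbon C5.

B: And the carbon chain in between?

A: Read it off the reactant, `CC(C)[C:1](=[CH2:5])/[CH:9]=[CH:7]\[CH3:3]`. C3 is joined to C7, C7 to C9, C9 to C1, and C1 to C5. C3-C7 rises to a double bond, C7-C9 drops to a single bond, C9-C1 rises to a double bond, and C1-C5 drops to a single bond. The product is `CC(C)/[C:1]([CH3:5])=[CH:9]/[CH:7]=[CH2:3]`.

B: So a diene on each side, with the isopropyl group on C1 throughout. C5 ends as a methyl group and C3 as a methylene end. Where were the structures located?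

A: The saddle point and the minima on both sides were optimised at B3LYP-D3(BJ)/def2-SVP in the gas phase. The two other levels are single points on those structures.

B: Then the open questions are these. How high is the barrier for moving H3, and how far does that number depend on the level named with it?

A: The convention comes before any energy: unless something else is named, an energy here is an electronic energy at B3LYP-D3(BJ)/def2-SVP in the gas phase, and a barrier is counted from the reactant at its lowest located minimum.

B: Give me the shifts, one level after another.

A: For the first of the single-point levels, going from B3LYP-D3(BJ)/def2-SVP to M06-2X/6-311+G(d,p)//B3LYP-D3(BJ)/def2-SVP, in electronic energy in the gas phase, raises the barrier, counted from the reactant at its lowest located minimum, by 3.9 kcal/mol.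

B: And for the other one?

A: There, going from B3LYP-D3(BJ)/def2-SVP to ωB97X-D/def2-SVP//B3LYP-D3(BJ)/def2-SVP, in electronic energy in the gas phase, raises the barrier, counted from the reactant at its lowest located minimum, by 2.5 kcal/mol.

B: Now the barriers themselves, in the same order of levels.

A: For the transfer of H3, the barrier in electronic energy above the reactant at its lowest located minimum in the gas phase, always with the saddle point and the minima on both sides as optimised at B3LYP-D3(BJ)/def2-SVP, comes to 33.3 kcal/mol at B3LYP-D3(BJ)/def2-SVP, 37.2 kcal/mol at M06-2X/6-311+G(d,p) and 35.7 kcal/mol at ωB97X-D/def2-SVP.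

B: What about the energy of `C=C/C=C(\C)C(C)C` against `C=C(/C=C\C)C(C)C`? Begin with the level of the geometries.

A: The computed result is a -2.9 kcal/mol reaction energy in electronic energy between the separate, relaxed molecules of the two sides at B3LYP-D3(BJ)/def2-SVP in the gas phase.

B: And the single points?

A: One of them yields a -1.9 kcal/mol reaction energy in electronic energy between the separate, relaxed molecules of the two sides at M06-2X/6-311+G(d,p)//B3LYP-D3(BJ)/def2-SVP in the gas phase.

B: The remaining one?

A: It comes out as a -2.1 kcal/mol reaction energy in electronic energy between the separate, relaxed molecules of the two sides at ωB97X-D/def2-SVP//B3LYP-D3(BJ)/def2-SVP in the gas phase.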